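`CC(C)(C)[C:11]1=[CH:4][C@:1]2(F)[C:8](=O)[O:2][C@H:6]1[CH:10]=[CH:3]2>>O=[C:8]=[O:2].CC(C)(C)[c:11]1[cH:6][cH:10][cH:3][c:1](F)[cH:4]1`

`COc1ccc([C:11]2=[CH:4][C@@:1]3(F)[C:8](=O)[O:2][C@@H:6]2[CH:10]=[CH:3]3)cc1>>O=[C:8]=[O:2].COc1ccc(-[c:11]2[cH:6][cH:10][cH:3][c:1](F)[cH:4]2)cc1`

Taken from left to right as drawn, the one reaction is a retro-Diels-Alder loss of carbon dioxide from the bicyclic adduct of a 2-pyrone and an alkyne and so is the other.

Same in both: the left-hand side is one bicyclic molecule, a six-membered carbon ring of C1, C3, C10, C6, C11 and C4, spanned from C1 to C6 by a bridge of C8 and O2. C8 carries a carbonyl oxygen and C1 carries fluorine. The right-hand side is two molecules: carbon dioxide, made of C8, O2 and that carbonyl oxygen, and a fluorinated benzene ring built from the six ring carbons.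

Two bonds are gone on the right: C1-C8 and C6-O2. No bond on the right joins atoms that were unbonded on the left. O2-C8 rises to a double bond. C1-C3, C1-C4, C10-C6 and C6-C11, drawn single on the left, gain double-bond character in the benzene ring. C3-C10 and C4-C11 are drawn double on the left and as benzene-ring bonds on the right.

The one changed group: a tert-butyl group in the tert-butyl member, a 4-methoxyphenyl group in the 4-methoxyphenyl member, on C11 on each side. C11 is itself an atom whose ring bonds change, C4-C11 and C6-C11, and it stands next to C6, one end of the broken C6-O2 bond. C4 stands between C11 and C1, one end of the broken C1-C8 bond. On the right-hand side the group sits on C11 of the benzene ring, and carbon dioxide has no part of it.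

Reaction energies are ranked with their signs, the more negative being the lower, and not ranked at 1.0 kcal/mol or less apart; a reaction energy is, for both members, the difference between the separate, relaxed molecules of the two sides, left-hand side subtracted from right-hand side; reactants and products keep their gas-phase structures, and the solvent model is applied to these in a single-point calculation; only the medium changes; the reaction energies stay electronic and at B3LYP-D3(BJ)/def2-SVP.

For the reaction energy in the gas phase the calculation returns -48.9 kcal/mol for the tert-butyl member and -50.5 kcal/mol for the 4-methoxyphenyl member; the difference comes to 1.6 kcal/mol, and the lower value belongs to the 4-methoxyphenyl member.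

In a conductor-like polarizable continuum model of toluene, -47.0 kcal/mol is computed as the reaction energy of the tert-butyl member, -48.7 kcal/mol as that of the 4-methoxyphenyl member, so that the 4-methoxyphenyl member lies 1.7 kcal/mol lower.

On paper, the 4-methoxyphenyl member's reaction forwards and the tert-butyl member's backwards add up to an exchange, whose energy is the 4-methoxyphenyl member's reaction energy less the tert-butyl member's.

As the medium changes, the tert-butyl member's reaction energy shifts by +1.9 kcal/mol, the 4-methoxyphenyl member's by +1.8 kcal/mol; the difference reads -1.6 kcal/mol in the gas phase and -1.7 kcal/mol in the conductor-like model of toluene and so changes by 0.1 kcal/mol.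

From 245 reactions of this class 326 pairs were formed and counted: the median sizes are 1.6 kcal/mol for the shift of a reaction energy and 0.1 kcal/mol for the change of a difference; in eight pairs out of ten the change stays at 0.3 kcal/mol or less; a lower member is named in the gas phase in 247 pairs; in the conductor-like model of toluene that member stays lower in 239, gives way in none, and the call is too close in 8; this pair was itself counted.

For one more pair from the class, no correction is applied: the difference in the gas phase is taken over in the conductor-like model of toluene, and eight times out of ten that misses by 0.3 kcal/mol or less; of the 247 ranked pairs the ranking survives in 239; one reaction energy alone shifts by 1.6 kcal/mol in the median, at least double the 0.1 kcal/mol of a difference; what is measured is the change of medium, not the error of the continuum model.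

For this pair the rule is off by 0.1 kcal/mol, a miss within the 0.3 kcal/mol that covers eight pairs in ten; the 4-methoxyphenyl member stays the lower member, in the gas phase and in the conductor-like model of toluene.

How often such an estimate holds was counted on some computed cases of the class; for further cases it may hold less often.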